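Look first at what sits on the reacting atoms in `[CH2:1]=[CH:3][CH:7]=[CH2:8].C[C:4](C)=[CH:2]C(=O)C(F)(F)F>>C[C:4]1(C)[CH2:1][CH:3]=[CH:7][CH2:8][C@@H:2]1C(=O)C(F)(F)F`: C4 carries two methyl groups, C2 carries one hydrogen and the trifluoroacetyl group, and C1 and C8 are the methylene ends of the diene. As drawn, from left to right, this step is a Diels-Alder reaction. C1-C4 forms, C8-C2 forms, and the product has a six-membered ring. In the diene, C3-C7 rises to a double bond, C1-C3 drops to a single bond and C7-C8 drops to a single bond. On the other partner, C4-C2 drops to a single bond. The saddle point here is the exo one, s-cis at the carbonyl group on C2.

How hard should this be? The forecaster reasoned that the carbonyl group and its trifluoromethyl group would pull electrons out of the alkene and lower the barrier. It reasoned that the two methyl groups on C4 would make that carbon a poor partner for bond formation. The forecaster concluded that the new quaternary carbon should leave the barrier above that of a simple acrylate. The forecaster reasoned that turning two pi bonds into two sigma bonds would make the step strongly exothermic, and that the quaternary carbon would trim this somewhat.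

Now for figures: unless something else is named, barriers are counted from the separated molecules and given in electronic energy, in the gas phase, at ωB97M-V/def2-TZVP//B3LYP-D3(BJ)/def2-SVP. From the two free molecules, the calculation gives a barrier that comes to 20.5 kcal/mol above the separated molecules, in electronic energy at ωB97M-V/def2-TZVP//B3LYP-D3(BJ)/def2-SVP in the gas phase. The blind forecast of 22.0 kcal/mol for the barrier in electronic energy above the separated molecules at ωB97M-V/def2-TZVP//B3LYP-D3(BJ)/def2-SVP in the gas phase turned out 1.5 kcal/mol too high, which counts as a hit.

A second starting point is the complex that the two partners form. From there the same saddle point carries a barrier that comes to 22.8 kcal/mol above the complex of the two partners, in electronic energy at ωB97M-V/def2-TZVP//B3LYP-D3(BJ)/def2-SVP in the gas phase. Counted from the complex of the two partners the barrier in electronic energy at B3LYP-D3(BJ)/def2-SVP in the gas phase is 4.1 kcal/mol higher than counted from the separated molecules. The depth of the complex is no sharp number here: in a double-zeta basis close partners borrow each other's basis functions, and that lowers both the complex and the transition state by a few kcal/mol against the separated molecules.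

Next comes the level of theory, with the structures left as they are. Level after level on the same structures (the saddle point and the minima on both sides, from B3LYP-D3(BJ)/def2-SVP), the barrier in electronic energy above the separated molecules in the gas phase reads 14.2 kcal/mol at B3LYP-D3(BJ)/def2-SVP, 13.5 kcal/mol at B3LYP-D3(BJ)/6-31G(d), 17.1 kcal/mol at M06-2X/6-311+G(d,p), 15.7 kcal/mol at M06-2X/6-31G(d) and 20.5 kcal/mol at ωB97M-V/def2-TZVP. Each of these can be held against the level that made the geometries. The first comparison changes the basis set alone: with B3LYP-D3(BJ)/def2-SVP as the reference, B3LYP-D3(BJ)/6-31G(d)//B3LYP-D3(BJ)/def2-SVP moves the barrier, counted from the separated molecules, by no more than 0.7 kcal/mol, in electronic energy in the gas phase: the two values count as about the same. Another functional comes in next: with B3LYP-D3(BJ)/def2-SVP as the reference, M06-2X/6-31G(d)//B3LYP-D3(BJ)/def2-SVP gives a barrier, counted from the separated molecules, that is 1.5 kcal/mol higher, in electronic energy in the gas phase. That functional appears with a second basis set as well: with B3LYP-D3(BJ)/def2-SVP as the reference, M06-2X/6-311+G(d,p)//B3LYP-D3(BJ)/def2-SVP gives a barrier, counted from the separated molecules, that is 2.9 kcal/mol higher, in electronic energy in the gas phase.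

The step ends in `CC1(C)CC=CC[C@@H]1C(=O)C(F)(F)F`. The step shows a -39.2 kcal/mol reaction energy between the minima at the two ends of the path, in electronic energy at ωB97M-V/def2-TZVP//B3LYP-D3(BJ)/def2-SVP in the gas phase. The path also has a -34.8 kcal/mol reaction energy between the minima at the two ends of the path, in electronic energy at B3LYP-D3(BJ)/def2-SVP in the gas phase. The two sides have a -42.1 kcal/mol reaction energy between the separate, relaxed molecules of the two sides, in electronic energy at ωB97M-V/def2-TZVP//B3LYP-D3(BJ)/def2-SVP in the gas phase. The blind forecast of -36.0 kcal/mol for the reaction energy in electronic energy between the separate, relaxed molecules of the two sides at ωB97M-V/def2-TZVP//B3LYP-D3(BJ)/def2-SVP in the gas phase turned out 6.1 kcal/mol too high.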